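`C[C:5]1(C)[C:3](=O)[O:9][C@H:1]1C(F)(F)F>>C[C:5](C)=[CH:1]C(F)(F)F.O=[C:3]=[O:9]`

`C[C:5]1(C)[C:3](=O)[O:9][C@@H:1]1c1ccoc1>>C[C:5](C)=[CH:1]c1ccoc1.O=[C:3]=[O:9]`

As drawn, from left to right, either reaction is a loss of carbon dioxide from a beta-lactone ([2+2] cycloreversion to an alkene).

In the trifluoromethyl member and the 3-furyl member alike, the reactant is a four-membered lactone ring of three carbons and one oxygen, with two methyl groups on one ring carbon. The ring runs C1, O9, C3, C5 and back to C1: C3 is the carbonyl carbon, holding its exocyclic oxygen, O9 is the ring oxygen, C5 carries the two methyl groups, and C1 carries one hydrogen and one further group. The same two ring bonds break in each member: C5-C3 and C1-O9. No new bond joins atoms that were apart in the reactant. The ring bonds that remain, C5-C1 and O9-C3, each rise to a double bond. The products are carbon dioxide, made of C3 with its two oxygens, and an alkene with C5 and C1 as its double-bonded carbons. The one group that is changed stands on C1, a ring atom that loses its bond to O9 and ends in the alkene. In the trifluoromethyl member it is a carbon bearing three fluorines; in the 3-furyl member it is a five-membered ring of four carbons and one oxygen, attached through a carbon that is not next to that oxygen.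

One set of geometries, from B3LYP-D3(BJ)/def2-SVP, serves both levels; the numbers compared are electronic energies in the gas phase; which barrier is the lower is said only for gaps over 1.0 kcal/mol; the two barriers have one kind of zero: the reactant at its lowest located minimum. At B3LYP-D3(BJ)/def2-SVP, the trifluoromethyl member has a barrier of 44.1 kcal/mol and the 3-furyl member one of 32.6 kcal/mol: the 3-furyl member has the lower one, by 11.5 kcal/mol. The barriers at B3LYP-D3(BJ)/def2-TZVP are 41.8 kcal/mol for the trifluoromethyl member and 29.4 kcal/mol for the 3-furyl member; between the two lies a gap of 12.4 kcal/mol, the 3-furyl member being the lower. Set against B3LYP-D3(BJ)/def2-SVP, B3LYP-D3(BJ)/def2-TZVP moves the trifluoromethyl member's barrier by -2.3 kcal/mol and the 3-furyl member's by -3.2 kcal/mol; with its sign, as the 3-furyl member's barrier less the trifluoromethyl member's, the gap reads -11.5 kcal/mol and then -12.4 kcal/mol: a move of 0.9 kcal/mol. For the 196 pairs counted in this class, which 106 reactions make up, the median size of a barrier's move is 3.4 kcal/mol, that of a gap's move 0.5 kcal/mol; 1.0 kcal/mol or less holds for eight of ten gaps; the order that is called at B3LYP-D3(BJ)/def2-SVP, in 151 pairs, stands at B3LYP-D3(BJ)/def2-TZVP in 140, is turned round in none and is too close to call in 11; the count holds this pair too. As for a further pair of this class, the gap at B3LYP-D3(BJ)/def2-SVP carries over to B3LYP-D3(BJ)/def2-TZVP as it is, within 1.0 kcal/mol in eight cases of ten; against a gap's 0.5 kcal/mol, a barrier's own median move is 3.4 kcal/mol: twice as much or more; the 1.0 kcal/mol comes from the spread of the gaps' moves and holds nothing of the error of either level. For this pair the gap's move is 0.9 kcal/mol: within the 1.0 kcal/mol of eight in ten; the pair's order holds: the 3-furyl member has the lower barrier at B3LYP-D3(BJ)/def2-SVP and at B3LYP-D3(BJ)/def2-TZVP.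

How often such an estimate holds was counted on some computed cases of the class; for further cases it may hold less often.

B3LYP-D3(BJ)/def2-TZVP puts the barriers too low: on the same geometries ωB97M-V/def2-TZVP gives 49.1 kcal/mol for the trifluoromethyl member and 39.4 kcal/mol for the 3-furyl member.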